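I start with what the forecaster could see. It had the two drawn molecules, the product, the list of bonds that change, the level and the medium. It had no energy, no length and no bond order.

I read the structures myself. The whole step is `C[C:8]#[N+:3][O-:5].COC(=O)[C:2](Cl)=[CH2:9]>>COC(=O)[C@:2]1(Cl)[C:8](C)=[N:3][O:5][CH2:9]1`. Partner A is `C[C:8]#[N+:3][O-:5]`, which bears N3, O5 and C8, and partner B is `[CH2:9]=[C:2](Cl)C(=O)OC`, which bears C2 and C9. In partner A a methyl group stands on C8, and the chain runs on through N3 to O5. In partner B the carbon C2 bears both the chlorine and the ester group. C9 is a plain methylene end. C8-C2 forms. O5-C9 forms. So a ring closes, and the drawn product is a ring of five atoms.

Now the forecaster's line of thought. The forecaster reasoned that the two groups on C2 would press against the methyl-bearing C8. It expected this orientation to cost extra energy. The forecaster also thought that joining two molecules into one would cost much entropy, and it expected a barrier set by both penalties. For the lengths, the forecaster mistakenly judged that oxygen would be the weaker nucleophile of the two ends, though in a nitrile oxide the oxygen is the more nucleophilic end. It expected O5-C9 to be the longer of the two forming contacts. The forecaster argued that both contacts would stand well away from their final lengths. It concluded from this that the transition state should come early.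

I turn to the saddle point itself. The reacting atoms form a ring of five atoms there, with the ester carbonyl group s-cis to the reacting C2-C9 double bond. The optimised structure has a single imaginary frequency of 465i cm-1. I take the carbon-carbon contact. The calculation finds C8-C2 measuring 2.24 Å at the transition state. On this length, the forecast of 2.22 Å for C8-C2 is 0.02 Å shorter than the calculated value and counts as a hit. For scale, the same contact ends as C8-C2 measuring 1.51 Å at the product end of the path. Then the carbon-oxygen contact. Here the geometry shows O5-C9 measuring 2.11 Å at the transition state. The forecast of 2.35 Å for O5-C9 is 0.24 Å longer than the calculated value. The guess that O5-C9 would be the longer of the two forming contacts does not hold. This contact ends as O5-C9 measuring 1.43 Å at the product end of the path.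

How do the two bonds move along the path? Along the path the bonds change in one stage. In addition, along the path O5-C9 and C8-C2 change together.

How far have they come at the saddle point? I need a convention for that: the bond orders are of Wiberg's kind, in the IAO basis and the charges are IAO charges, at B3LYP-D3(BJ)/def2-SVP. Then C8-C2 has covered 28% of the way to its product bond order at the transition state, and O5-C9 has covered 34% of the way to its product bond order. I note too that on average the two forming bonds stand at 31% of their change in bond order. As to where the saddle point lies, the blind forecast that the transition state would be early holds: the transition state is early.

What about charge passing between the partners? In the computed charges partner A has given up 0.06 e of charge at the transition state, and partner B has taken up 0.06 e of charge at the transition state.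

Now the energies. I fix the convention: barriers are counted from the separated molecules; unless something else is named they are given in free energy (harmonic, 1 M), in the gas phase, at ωB97M-V/def2-TZVP//B3LYP-D3(BJ)/def2-SVP. What does it cost to bend each partner into shape? The 20.5 kcal/mol of electronic energy to distort partner A, the 6.3 kcal/mol of electronic energy to distort partner B and the electronic interaction energy of -19.3 kcal/mol between them add up to the barrier of 7.5 kcal/mol in electronic energy above the separated molecules at B3LYP-D3(BJ)/def2-SVP in the gas phase. Between the two partners, the electronic distortion energy of partner B at B3LYP-D3(BJ)/def2-SVP in the gas phase, 6.3 kcal/mol, is smaller than that of partner A, 20.5 kcal/mol. Across the whole step the calculation gives a reaction energy of -30.7 kcal/mol in free energy (harmonic, 1 M) between the separate, relaxed molecules of the two sides at ωB97M-V/def2-TZVP//B3LYP-D3(BJ)/def2-SVP in the gas phase. What remains is the climb to the saddle point, which comes out as a 23.0 kcal/mol barrier in free energy (harmonic, 1 M) above the separated molecules at ωB97M-V/def2-TZVP//B3LYP-D3(BJ)/def2-SVP in the gas phase. For this quantity, the blind forecast of 25.0 kcal/mol for the barrier in free energy (harmonic, 1 M) above the separated molecules at ωB97M-V/def2-TZVP//B3LYP-D3(BJ)/def2-SVP in the gas phase lies 2.0 kcal/mol over the calculated value and counts as a hit.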